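The nitro member is drawn as `C/[N:2]=[CH:4]/[C:6]([N+](=O)[O-])=[CH:7]\[O:3][C:5](C)=O>>C[N:2](/[CH:4]=[C:6](/[N+](=O)[O-])[CH:7]=[O:3])[C:5](C)=O`, and the propanoyl member as `CCC(=O)[C:6](/[CH:4]=[N:2]/C)=[CH:7]/[O:3][C:5](C)=O>>CCC(=O)/[C:6](=[CH:4]/[N:2](C)[C:5](C)=O)[CH:7]=[O:3]`. The pair shown is made of two reactions of a single class: from left to right as drawn, a 1,5-shift of an acyl group from oxygen to nitrogen each time.

Both members are built on one chain of atoms, running N2, C4, C6, C7, O3, with a methyl group on N2 and an acetyl group whose carbonyl carbon is C5. On the left-hand side of each reaction stands an imine at N2 and an ester at O3, the acetyl group being attached to O3. On the right-hand side stands an amide at N2, which carries the acetyl group, and a formyl group made up of C7 and O3. In both members N2-C5 forms and O3-C5 is lost. C4-C6 rises to a double bond, C7-O3 rises to a double bond, N2-C4 drops to a single bond and C6-C7 drops to a single bond. The group that is changed stands on C6 on both sides of each reaction: a nitro group, attached through its nitrogen, in the nitro member, and a propanoyl group, attached through its carbonyl carbon, in the propanoyl member. C6 is itself an atom whose bonds change, and it lies two bonds from N2 and two bonds from O3, the atoms that hold C5 on one side or the other.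

Two reaction energies within 1.0 kcal/mol of each other are too close to call; otherwise the more negative one is named as the lower; the structures of reactants and products were optimised once, in the gas phase, and both media use them; either member's reaction energy is a difference between the reactant and the product, each at its lowest located minimum: right-hand side less left-hand side; the reaction energies compared are electronic ones, from the single level B3LYP-D3(BJ)/def2-SVP. The nitro member's reaction energy in the gas phase amounts to -14.1 kcal/mol, the propanoyl member's to -10.8 kcal/mol, so that the nitro member lies 3.3 kcal/mol lower. In a conductor-like polarizable continuum model of toluene, -15.6 kcal/mol is computed as the reaction energy of the nitro member, -12.1 kcal/mol as that of the propanoyl member; the difference comes to 3.5 kcal/mol, and the lower value belongs to the nitro member. On paper, the propanoyl member's reaction forwards and the nitro member's backwards add up to an exchange, whose energy is the propanoyl member's reaction energy less the nitro member's. As the medium changes, the nitro member's reaction energy shifts by -1.5 kcal/mol, the propanoyl member's by -1.3 kcal/mol; that takes the difference from +3.3 kcal/mol to +3.5 kcal/mol: a change of 0.2 kcal/mol. For 168 pairs from 147 reactions of the class, 0.6 kcal/mol is the median size of a difference's change, 1.0 kcal/mol that of a reaction energy's shift; in eight pairs out of ten the change is 1.2 kcal/mol or less; ranking is possible in the gas phase for 107 pairs: in the conductor-like model of toluene the ranking comes out the same in 95, opposite in none, too close to call in 12; this pair is part of that count. On a further pair from this class, carry the difference in the gas phase over unchanged; eight times out of ten the difference in the conductor-like model of toluene lies within 1.2 kcal/mol of that; the ranking is kept in 95 of 107 ranked pairs; one reaction energy alone shifts by 1.0 kcal/mol in the median, more than the 0.6 kcal/mol of a difference but short of double; whether the continuum model is right in itself, these counts do not say. Carried over unchanged, this pair's difference would be off by 0.2 kcal/mol, within the 1.2 kcal/mol allowed; in the gas phase as in the conductor-like model of toluene, the lower reaction energy belongs to the nitro member.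

How often such an estimate holds was counted on some computed cases of the class; for further cases it may hold less often.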